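The acetoxy member: `CC(=O)O[C:1]1=[C:5](C)[CH2:7][O:9][C:6](=O)[CH2:3]1>>CC(=O)O[C:1]([C:5](C)=[CH2:7])=[CH2:3].O=[C:6]=[O:9]`. The isobutyl member: `CC(C)C[C:1]1=[C:5](C)[CH2:7][O:9][C:6](=O)[CH2:3]1>>CC(C)C[C:1]([C:5](C)=[CH2:7])=[CH2:3].O=[C:6]=[O:9]`. Taken from left to right as drawn, each of the two reactions is a retro-hetero-Diels-Alder loss of carbon dioxide from a 3,6-dihydro-2-pyranone to a diene.

The single change between the two structures is the group on C1: an acetoxy group in the acetoxy member, an isobutyl group in the isobutyl member. On the left-hand side of each reaction stands one molecule, a six-membered ring of C1, C3, C6, O9, C7 and C5, with a double bond between C1 and C5 and a carbonyl group on C6. On the right-hand side stand two molecules, an open-chain diene and carbon dioxide. The bond changes are the same in both members. C3-C6 and C7-O9 break, and the ring is gone. C3-C1 rises to a double bond, and so does C5-C7, both in the diene. O9-C6 rises to a double bond in carbon dioxide. C1-C5 drops to a single bond. The changed group stands on C1 on both sides, an atom whose bonds change, and next to C3 and C5. In the acetoxy member an oxygen atom of the group is bonded to C1, in the isobutyl member a methylene carbon. On the right-hand side the group belongs to the diene, where C1 is an inner carbon.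

Neither the kind of energy nor the level changes: each number is an electronic reaction energy at B3LYP-D3(BJ)/def2-SVP; one definition serves both members: right-hand side less left-hand side, taken between the separate, relaxed molecules of the two sides; reactants and products keep their gas-phase structures, and the solvent model is applied to these in a single-point calculation; two reaction energies within 1.0 kcal/mol of each other are too close to call; otherwise the more negative one is named as the lower. The reaction energies in the gas phase are 4.3 kcal/mol (the acetoxy member) and 4.5 kcal/mol (the isobutyl member): a difference of 0.2 kcal/mol, too close to call. The acetoxy member has a reaction energy of 6.7 kcal/mol in a conductor-like polarizable continuum model of acetonitrile, the isobutyl member one of 8.6 kcal/mol: a difference of 1.9 kcal/mol, and the acetoxy member lies lower. The isobutyl member's reaction energy less the acetoxy member's equals the energy of an exchange on paper, in which the isobutyl member's reaction runs forwards and the acetoxy member's backwards. Between the gas phase and the conductor-like model of acetonitrile the shifts in reaction energy are +2.4 kcal/mol for the acetoxy member, +4.1 kcal/mol for the isobutyl member; the difference between the two changes by 1.7 kcal/mol, from +0.2 kcal/mol to +1.9 kcal/mol. Within the class (300 counted pairs from 247 reactions), this change of medium shifts a reaction energy by 3.2 kcal/mol and the difference within a pair by 0.5 kcal/mol, median sizes; in eight pairs out of ten the difference changes by at most 1.0 kcal/mol; of 215 pairs with a lower member in the gas phase, that member is still the lower in the conductor-like model of acetonitrile in 198, the other one in 1, and the call is too close in 16; this pair is one of the pairs counted for the class. If a further pair from the class is to be judged, take the difference in the conductor-like model of acetonitrile to be its value in the gas phase: within 1.0 kcal/mol of that value eight times out of ten; the lower member stays the lower in 198 of 215 pairs that can be ranked; single reaction energies are shifted at least twice as much, 3.2 kcal/mol against 0.5 kcal/mol in the median; the 1.0 kcal/mol reflects how the differences scatter, not how accurate the continuum model is. In this pair the difference changes by 1.7 kcal/mol, outside the rule's 1.0 kcal/mol; no ranking can be given in the gas phase; in the conductor-like model of acetonitrile the acetoxy member is the lower.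

How often such an estimate holds was counted on some computed cases of the class; for further cases it may hold less often.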